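`FC(F)(F)[C:6]1=[C:7](c2ccco2)[C:1](=[O:8])[C:5](=[O:9])[O:3]1`

The bonds that have to break are O3-C5 and C5-C1, in this reaction as drawn: `FC(F)(F)[C:6]1=[C:7](c2ccco2)[C:1](=[O:8])[C:5](=[O:9])[O:3]1>>[O+:9]#[C-:5].FC(F)(F)[C:6](=[O:3])[C:7](c1ccco1)=[C:1]=[O:8]`. The step drawn here, read from left to right, is a loss of carbon monoxide from a furan-2,3-dione to an alpha-oxoketene. The reactant is a five-membered ring with one oxygen in it, a furan ring as one substituent and a trifluoromethyl group as the other. Going round, the ring atoms are O3, C5, C1, C7 and C6. C5 has three partners: O3 and C1 by single bonds and O9 by a double bond. C1 stands between C5 and C7 and carries O8 by a double bond. C7 and C6 share the ring's carbon-carbon double bond. C7 carries the furan ring, through the furan carbon next to the furan oxygen, and C6 carries the trifluoromethyl group and O3. The product side has two molecules. One is carbon monoxide, made up of C5 and O9 alone, drawn with a triple bond, a formal negative charge on C5 and a formal positive charge on O9. The other has lost the five-membered ring: C6 is now a ketone carbon with O3 as its carbonyl oxygen, and C1 has two double bonds, one to C7 and one to O8. Every bond of the product side joins atoms that are already bonded in the reactant. O3-C6 rises to a double bond, C1-C7 rises to a double bond, and C7-C6 drops to a single bond. Both levels are run on one set of geometries, from B3LYP-D3(BJ)/def2-SVP; the energies are electronic, in the gas phase; by reaction energy is meant the difference between the separate, relaxed molecules of the two sides. At B3LYP-D3(BJ)/def2-SVP this step's reaction energy is 20.0 kcal/mol; at B3LYP-D3(BJ)/def2-TZVP it is 12.6 kcal/mol, a shift of -7.4 kcal/mol. Within the class, over 350 counted steps, shifts run from -7.7 kcal/mol to -6.1 kcal/mol in eight cases of ten, with a median of -6.6 kcal/mol; this step is among those counted and lies inside that span. Given a further step of the class, the class's rule gives its reaction energy at B3LYP-D3(BJ)/def2-TZVP as the one at B3LYP-D3(BJ)/def2-SVP less 6.6 kcal/mol, usually to within 1.1 kcal/mol (how far the span above reaches from its median); that margin is on the change of level alone. This step by the rule: 20.0 kcal/mol less 6.6 kcal/mol comes to 13.4 kcal/mol, where B3LYP-D3(BJ)/def2-TZVP gives 12.6 kcal/mol, 0.8 kcal/mol away, inside the margin.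

How often such an estimate holds was counted on some computed cases of the class; for further cases it may hold less often.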